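Which bonds have to be made and broken in `COC[C:1]1=[CH:3][C@@H:2](C)[O:6]1>>COC[C:1](/[CH:3]=[CH:2]/C)=[O:6]`?

The step drawn here, read from left to right, is a four-electron ring opening of a 2H-oxete.

One bond breaks, O6-C2, and no new pair of atoms becomes bonded. O6-C1 rises to a double bond, C3-C2 rises to a double bond, and C1-C3 drops to a single bond. The reactant is a four-membered ring of C1, C3, C2 and O6. C1 carries a methoxymethyl group and C3 a hydrogen, while C2, a stereocentre, carries a methyl group and a hydrogen. The product is an open-chain ketone, with C1 as the carbonyl carbon and O6 as its oxygen. Its C3-C2 bond is drawn with the E geometry.

No structure was relaxed in a solvent model: each such model acts on the gas-phase geometries as they are; every barrier is taken from the reactant at its lowest located minimum; barriers are told in electronic energy, at B3LYP-D3(BJ)/def2-SVP. The barrier of this step is 20.5 kcal/mol in a conductor-like polarizable continuum model of acetonitrile, 20.7 kcal/mol in the SMD (solvation model based on density) continuum model of acetonitrile: a change of +0.2 kcal/mol. Looking at all 318 counted steps of this class, the shifts centre on a median of +0.3 kcal/mol, with eight of ten inside +0.1 kcal/mol to +0.5 kcal/mol; this step belongs to those counted and lies within that span. Where a further step of this class comes in, its barrier in the conductor-like model of acetonitrile plus 0.3 kcal/mol stands for the one in the SMD model of acetonitrile; the margin on that is 0.2 kcal/mol, the farthest that the span runs from its median; such a margin leaves each model's own error aside; at 0.2 kcal/mol the margin is over half of the median's 0.3 kcal/mol: the rule says which way the barrier shifts rather than how far. Taking this step as the case, 20.5 kcal/mol plus 0.3 kcal/mol is 20.8 kcal/mol; the calculation in the SMD model of acetonitrile gives 20.7 kcal/mol, and that leaves 0.1 kcal/mol, inside the margin; with nothing added the gap would be 0.2 kcal/mol.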